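On the drawing `C[Si](C)(C)[N:8]=[N+:7]=[N-:4].C/[CH:5]=[CH:9]\OC(F)(F)F>>C[Si](C)(C)[N:8]1[N:7]=[N:4][C@H:5](C)[C@@H:9]1OC(F)(F)F`, two bonds have to be made, N8-C9 and N4-C5. C9-C5 drops to a single bond, and N8-N7 drops to a single bond. Nothing drawn has to break outright. Look at the ends: N8 carries the trimethylsilyl group, C5 carries a methyl group, and C9 carries the trifluoromethoxy group. Once both new bonds close, N8, N7, N4, C5 and C9 stand in a ring of five atoms.

The step drawn here, read from left to right, is a 1,3-dipolar cycloaddition of an azide to an alkene.

How high is the climb to the saddle point of this step, and which number does a chemist quote for it? How far does that number move with the kind of energy, with the method and with the surroundings?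

A common footing comes first: energies are given in electronic energy at ωB97M-V/def2-TZVP//B3LYP-D3(BJ)/def2-SVP in the gas phase and a barrier is counted from the separated molecules, unless something else is named. For this pair of molecules the calculation finds a barrier that comes to 23.6 kcal/mol above the separated molecules, in electronic energy at ωB97M-V/def2-TZVP//B3LYP-D3(BJ)/def2-SVP in the gas phase.

That bare figure is the starting point, and the kinds of energy now come one by one. Zero-point energy is the energy of vibration that a molecule keeps even in its lowest state. With that term included, the step shows a barrier that comes to 24.6 kcal/mol above the separated molecules, in electronic energy with zero-point energy at ωB97M-V/def2-TZVP//B3LYP-D3(BJ)/def2-SVP in the gas phase. Enthalpy brings a barrier that comes to 24.0 kcal/mol above the separated molecules, in enthalpy at ωB97M-V/def2-TZVP//B3LYP-D3(BJ)/def2-SVP in the gas phase. Free energy brings a barrier that comes to 39.3 kcal/mol above the separated molecules, in free energy (harmonic, 1 atm) at ωB97M-V/def2-TZVP//B3LYP-D3(BJ)/def2-SVP in the gas phase. The treatment of the low modes is the next switch, and it gives a barrier that comes to 39.6 kcal/mol above the separated molecules, in free energy (low modes after Grimme, 1 atm) at ωB97M-V/def2-TZVP//B3LYP-D3(BJ)/def2-SVP in the gas phase. The standard state is the last switch. With harmonic modes it gives a barrier that comes to 37.4 kcal/mol above the separated molecules, in free energy (harmonic, 1 M) at ωB97M-V/def2-TZVP//B3LYP-D3(BJ)/def2-SVP in the gas phase. With the Grimme treatment it gives a barrier that comes to 37.7 kcal/mol above the separated molecules, in free energy (low modes after Grimme, 1 M) at ωB97M-V/def2-TZVP//B3LYP-D3(BJ)/def2-SVP in the gas phase.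

Now keep the structures in place and swap the method used for the energy. On the geometries optimised at B3LYP-D3(BJ)/def2-SVP, the saddle point's and those of the minima on both sides, the barrier in electronic energy above the separated molecules in the gas phase comes to 16.8 kcal/mol at B3LYP-D3(BJ)/def2-SVP, 21.7 kcal/mol at M06-2X/6-311+G(d,p), 17.0 kcal/mol at PBE0-D3(BJ)/def2-SVP, 22.7 kcal/mol at ωB97X-D/6-311+G(d,p) and 23.6 kcal/mol at ωB97M-V/def2-TZVP. Set against the method that made the geometries, in electronic energy in the gas phase, the change from B3LYP-D3(BJ)/def2-SVP to M06-2X/6-311+G(d,p)//B3LYP-D3(BJ)/def2-SVP raises the barrier, counted from the separated molecules, by 4.9 kcal/mol. Next, in electronic energy in the gas phase, the change from B3LYP-D3(BJ)/def2-SVP to PBE0-D3(BJ)/def2-SVP//B3LYP-D3(BJ)/def2-SVP moves the barrier, counted from the separated molecules, by 0.2 kcal/mol: the two values count as about the same. Last of these, in electronic energy in the gas phase, the change from B3LYP-D3(BJ)/def2-SVP to ωB97X-D/6-311+G(d,p)//B3LYP-D3(BJ)/def2-SVP raises the barrier, counted from the separated molecules, by 5.9 kcal/mol.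

What happens once a continuum solvent surrounds the molecules? With the first solvent, the barrier, counted from the separated molecules, rises by 1.1 kcal/mol on the way from the gas phase into a conductor-like polarizable continuum model of toluene, at B3LYP-D3(BJ)/def2-SVP, in electronic energy, and the barrier, counted from the separated molecules, moves by 0.1 kcal/mol on the way from the gas phase into the SMD (solvation model based on density) continuum model of toluene, at B3LYP-D3(BJ)/def2-SVP, in electronic energy: the two values count as about the same. With the second solvent, the barrier, counted from the separated molecules, rises by 1.9 kcal/mol on the way from the gas phase into a conductor-like polarizable continuum model of acetonitrile, at B3LYP-D3(BJ)/def2-SVP, in electronic energy, and the barrier, counted from the separated molecules, moves by 0.5 kcal/mol on the way from the gas phase into the SMD (solvation model based on density) continuum model of acetonitrile, at B3LYP-D3(BJ)/def2-SVP, in electronic energy: the two values count as about the same.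

Where does the step lead? The path ends with a reaction energy that comes to -18.6 kcal/mol between the minima at the two ends of the path, in electronic energy at B3LYP-D3(BJ)/def2-SVP in the gas phase. The same path shows a reaction energy that comes to -24.1 kcal/mol between the minima at the two ends of the path, in electronic energy at ωB97M-V/def2-TZVP//B3LYP-D3(BJ)/def2-SVP in the gas phase.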